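Notes to self on the degenerate rearrangement of `C=CCCC(=C)[N+](=O)[O-]`, forecast against calculation.

The forecaster thought of a sigmatropic shift across a diene with a chain of six reacting carbons. The labelled reaction is `O=[N+]([O-])[C:2]([CH2:1][CH2:7][CH:4]=[CH2:3])=[CH2:9]>>O=[N+]([O-])[C:2](=[CH2:1])[CH2:9][CH2:3][CH:4]=[CH2:7]`. Read off the drawing: the chain runs C9, C2, C1, C7, C4, C3. C7-C1 breaks and C3-C9 forms. C1-C2 rises to a double bond, and C4-C7 rises to a double bond. C2-C9 drops to a single bond, and C3-C4 drops to a single bond. The nitro group sits on C2, the middle carbon of one three-carbon unit, and reactant and product are the same molecule with the labels moved round.

Now the reasoning, kept short. The forecaster reasoned that identical ends should leave the step without any driving force. It reasoned that neither end would then pull the saddle point toward itself, so the transition state was expected to be central. The forecaster argued that a group on C2 would touch neither the forming nor the breaking bond directly. It thought the nitro group could take up radical character growing at C2, and that this should tighten the six-membered arrangement toward something like a ring with two radical centres. That stabilisation was expected to bring the barrier below that of an unsubstituted diene, with some entropic cost from the ordered chair added back on. The same tightening was expected to pull both end-to-end distances inward from those of the parent chair. The forecaster assumed that the two distances would be equal, since the forward and backward processes should mirror each other.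

On to the computed saddle point, where the reacting atoms form a ring of six atoms in a chair. Geometry comes up front. The optimised structure has C3-C9 measuring 1.78 Å at the transition state. The forecast of 1.85 Å for C3-C9 is 0.07 Å longer than the calculated value and counts as a hit. The bond on the other side of the ring starts from C7-C1 measuring 1.55 Å at the reactant end of the path, and the saddle point shows C7-C1 measuring 1.78 Å at the transition state. For that second distance, the forecast of 1.85 Å for C7-C1 is 0.07 Å longer than the calculated value and counts as a hit.

Before any bond orders, the convention: charges are IAO charges and bond orders are Wiberg bond orders in the IAO basis, at B3LYP-D3(BJ)/def2-SVP. The two bonds across the ring carry a bond order of 0.68 for C3-C9 at the transition state and a bond order of 0.68 for C7-C1. Within the unsubstituted unit the calculation finds a bond order of 1.31 for C4-C7 and a bond order of 1.31 for C3-C4. The unit that carries the nitro group has a bond order of 1.25 for C1-C2 and a bond order of 1.25 for C2-C9. As a measure of progress, the two forming and breaking bonds have made 50% of their change in bond order on average. Where on the path does that put the saddle point? The blind forecast that the transition state would be central holds: this is a central transition state.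

Energies are left. To fix the convention, what follows is free energy (harmonic, 1 atm) at M06-2X/def2-TZVP on geometries from B3LYP-D3(BJ)/def2-SVP in the gas phase wherever nothing else is named, with each barrier counted from the minimum at the reactant end of the path. Between the two ends there is a reaction energy in free energy (harmonic, 1 atm) between the minima at the two ends of the path at M06-2X/def2-TZVP//B3LYP-D3(BJ)/def2-SVP in the gas phase that comes to -0.1 kcal/mol. The climb comes out as a 30.3 kcal/mol barrier in free energy (harmonic, 1 atm) above the minimum at the reactant end of the path at M06-2X/def2-TZVP//B3LYP-D3(BJ)/def2-SVP in the gas phase. On this number, the blind forecast of 31.0 kcal/mol for the barrier in free energy (harmonic, 1 atm) above the minimum at the reactant end of the path at M06-2X/def2-TZVP//B3LYP-D3(BJ)/def2-SVP in the gas phase lies 0.7 kcal/mol over the calculated value and counts as a hit.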